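`[CH2:8]=[CH2:10].N#Cc1ccc([C:2](=[O:3])[O:4][OH:9])cc1>>[CH2:8]1[CH2:10][O:9]1.N#Cc1ccc([C:2]([OH:3])=[O:4])cc1`

`C[CH:10]=[CH2:8].N#Cc1ccc([C:2](=[O:3])[O:4][OH:9])cc1>>C[C@@H:10]1[CH2:8][O:9]1.N#Cc1ccc([C:2]([OH:3])=[O:4])cc1`

The two reactions drawn here belong to one class: read from left to right, each is an epoxidation of an alkene by a peracid (the Prilezhaev reaction).

Same in both: the oxidant and the reacting atoms. The oxidant is a peracid with a benzene ring that carries a cyano group para to the peracid carbon C2. C2 holds the carbonyl oxygen O3 and also O4, which is joined to O9, and O9 carries H9. O9 is the oxygen handed over to the alkene. C8-O9 and C10-O9 form, which ties O9 to both alkene carbons, and C8-C10 drops to a single bond. O9-O4 breaks and O9-H9 breaks. H9 lands on the carbonyl oxygen, where H9-O3 forms. On the acid side, C2-O3 drops to a single bond and O4-C2 rises to a double bond, so the two oxygens swap roles: O3 is the hydroxyl oxygen of the product acid and O4 is its carbonyl oxygen.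

The one thing changed is the group on C10. In the hydrogen member that group is a hydrogen and the alkene is ethene. In the methyl member it is a methyl group and the alkene is propene. Either way the group sits directly on a reacting atom. C10 is one of the two carbons bonding to O9. C8 is a methylene end in both members.

An epoxide is a three-membered ring of two carbons and one oxygen. The hydrogen member gives the parent epoxide, oxirane, and the methyl member gives methyloxirane. The peracid becomes para-cyanobenzoic acid in both.

The barriers are given at B3LYP-D3(BJ)/def2-SVP, in the gas phase, all of them; one set of geometries, from B3LYP-D3(BJ)/def2-SVP, serves both kinds of energy, and the harmonic frequencies come from there too; a gap is called only where it is larger than 1.0 kcal/mol; the two barriers have the same kind of zero: the separated molecules; the zero-point-corrected energy is the electronic energy plus the zero-point energy of the harmonic vibrations.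

In electronic energy one finds a barrier of 13.6 kcal/mol for the hydrogen member and of 10.7 kcal/mol for the methyl member; the gap is 2.9 kcal/mol, and the lower barrier is the methyl member's.

In the zero-point-corrected energy the calculation gives 13.9 kcal/mol for the hydrogen member and 10.8 kcal/mol for the methyl member; between the two lies a gap of 3.1 kcal/mol, the methyl member being the lower.

The hydrogen member's barrier moves by +0.3 kcal/mol from electronic energy to the zero-point-corrected energy, the methyl member's by +0.1 kcal/mol; the methyl member's barrier less the hydrogen member's makes a gap of -2.9 kcal/mol before the change and of -3.1 kcal/mol after, a move of 0.2 kcal/mol.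

For the 551 pairs counted in this class, which 404 reactions make up, the median size of a barrier's move is 0.2 kcal/mol, that of a gap's move 0.1 kcal/mol; 0.3 kcal/mol or less is the move of eight gaps in ten; 390 of the pairs have a gap that is called in electronic energy: in the zero-point-corrected energy the order is kept in 380 of these, turned round in none and too close to call in 10; this pair is one of those counted.

If a further pair of this class is in question, carry the gap over from electronic energy to the zero-point-corrected energy unchanged and allow 0.3 kcal/mol, which covers eight cases of ten; a single barrier is another matter: its median move, 0.2 kcal/mol, is at least twice the gap's, 0.1 kcal/mol; these numbers are on the change of the kind of energy alone, not on how true the harmonic treatment is.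

For this pair the gap's move is 0.2 kcal/mol: within the 0.3 kcal/mol that covers eight cases of ten; the pair's order holds: the methyl member has the lower barrier in electronic energy and in the zero-point-corrected energy.

How often such an estimate holds was counted on some computed cases of the class; for further cases it may hold less often.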